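`C[C:7]1=[C:5](c2cccc([N+](=O)[O-])c2)[CH2:6][C:8](=[O:3])[CH2:4]1>>C[C:7]([C:5](c1cccc([N+](=O)[O-])c1)=[CH2:6])=[CH2:4].[C-:8]#[O+:3]`

`C[C:7]1=[C:5](c2ncco2)[CH2:6][C:8](=[O:3])[CH2:4]1>>C[C:7]([C:5](c1ncco1)=[CH2:6])=[CH2:4].[C-:8]#[O+:3]`

The two reactions shown share their class: either one, taken from left to right as drawn, is a cheletropic loss of carbon monoxide from a cyclic ketone to a diene.

One thing separates the two drawings: the group on C5, which is a 3-nitrophenyl ring in the 3-nitrophenyl member and an oxazol-2-yl ring in the oxazol-2-yl member. On the left-hand side of each reaction stands one molecule, a five-membered cyclic ketone with a methyl group on one carbon of its ring double bond and the varied group on the other. On the right-hand side stand two molecules, an open-chain diene and carbon monoxide. The bond changes are the same for both members. C6-C8 breaks and C4-C8 breaks, and the ketone carbon C8 ends up bonded to O3 alone. C8-O3, a double bond on the left, is a triple bond on the right. C6-C5 rises to a double bond. C7-C4 rises to a double bond. C5-C7 drops to a single bond. C6 and C4 are now the two methylene ends of the diene. The changed group sits on C5 on both sides, and C5 is itself an atom whose bonds change, next to C6 and C7. On the right, C5 is an inner carbon of the diene. C8 is further off, with C6 between it and C5.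

Reaction energies are ranked with their signs, the more negative being the lower, and not ranked at 1.0 kcal/mol or less apart; at neither level is a structure relaxed again: reactants and products stand as optimised at B3LYP-D3(BJ)/def2-SVP; gas phase and electronic energy are common to the four reaction energies; either member's reaction energy is a difference between the separate, relaxed molecules of the two sides: right-hand side less left-hand side.

Taken at B3LYP-D3(BJ)/def2-SVP, the reaction energy is 32.7 kcal/mol in the 3-nitrophenyl member's case and 35.8 kcal/mol in the oxazol-2-yl member's; the difference comes to 3.1 kcal/mol, and the lower value belongs to the 3-nitrophenyl member.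

The 3-nitrophenyl member has a reaction energy of 26.6 kcal/mol at ωB97M-V/def2-TZVP, the oxazol-2-yl member one of 29.1 kcal/mol: a difference of 2.5 kcal/mol, and the 3-nitrophenyl member lies lower.

The difference, the oxazol-2-yl member's reaction energy less the 3-nitrophenyl member's, is itself a reaction energy: that of a formal exchange, the oxazol-2-yl member's reaction run forwards and the 3-nitrophenyl member's run backwards.

From B3LYP-D3(BJ)/def2-SVP to ωB97M-V/def2-TZVP, -6.1 kcal/mol is the shift of the 3-nitrophenyl member's reaction energy and -6.7 kcal/mol that of the oxazol-2-yl member's; with its sign, the difference is +3.1 kcal/mol before and +2.5 kcal/mol after the change, 0.6 kcal/mol apart.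

The count for this class covers 320 pairs built from 264 reactions: signs aside, the median is 4.5 kcal/mol for a reaction energy's shift and 0.5 kcal/mol for a difference's change, and 1.1 kcal/mol bounds the change in eight pairs out of ten; a lower member can be named at B3LYP-D3(BJ)/def2-SVP in 192 pairs: at ωB97M-V/def2-TZVP the same member is lower in 148, the other in none, and the call is too close in 44; this pair was itself counted.

On a further pair from this class, take the difference as it stands at B3LYP-D3(BJ)/def2-SVP and use that value at ωB97M-V/def2-TZVP: eight pairs out of ten stay within 1.1 kcal/mol; the ranking is kept in 148 of 192 ranked pairs; one reaction energy alone shifts by 4.5 kcal/mol in the median, at least double the 0.5 kcal/mol of a difference; the 1.1 kcal/mol reflects how the differences scatter, not how accurate either level is.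

Carried over unchanged, this pair's difference would be off by 0.6 kcal/mol, within the 1.1 kcal/mol allowed; and the 3-nitrophenyl member keeps the lower reaction energy from B3LYP-D3(BJ)/def2-SVP to ωB97M-V/def2-TZVP.

How often such an estimate holds was counted on some computed cases of the class; for further cases it may hold less often.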